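The 4-pyridyl ring of `[O:4]=[C:10]=[CH:3][C:5](=[O:1])c1ccncc1` and the methoxymethyl group of `COC[C:5](=[O:1])[CH:3]=[C:10]=[O:4]` sit on the same atom, C5, the carbonyl carbon that carries O1. Both molecules react with the alkyne `C#CC`, drawn here for the 4-pyridyl member: `c1cc([C:5]([CH:3]=[C:10]=[O:4])=[O:1])ccn1.C[C:9]#[CH:7]>>C[c:9]1[c:10](=[O:4])[cH:3][c:5](-c2ccncc2)[o:1][cH:7]1`. No new bond ends on C5. The two bonds that form are O1-C7 and C10-C9, so the group that varies stands next to one reacting atom, O1, and two bonds from the other, C10, by way of C3. In the ring that closes, C5-C3 rises to a double bond, while O1-C5 and C3-C10 each drop to a single bond and C7-C9 drops from a triple to a double bond.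

From the structures one would expect the alkyne to donate into the low-lying empty orbital of the acylketene, and whatever lowers that orbital should lower the barrier. The forecaster reasoned that the 4-pyridyl ring would pull density out of the chain from O1 to C10 and lower that orbital. The methoxymethyl group was thought to withdraw only weakly and to have no conjugation with the carbonyl. The forecaster expected its flexible arm to hamper the approach near O1. The 4-pyridyl member should therefore have the lower barrier. The forecaster judged that a remote ring on an already reactive ketene should have a limited effect on the barrier.

Unless something else is named, an energy here is an electronic energy at ωB97M-V/def2-TZVP on geometries from B3LYP-D3(BJ)/def2-SVP in the gas phase, and a barrier is counted from the separated molecules. The blind forecast that the 4-pyridyl member would have the lower barrier holds: the barrier in electronic energy above the separated molecules at ωB97M-V/def2-TZVP//B3LYP-D3(BJ)/def2-SVP in the gas phase for the 4-pyridyl member, 24.2 kcal/mol, is lower than that for the methoxymethyl member, 26.5 kcal/mol. On the size of the gap, the blind forecast of 1.5 kcal/mol for the gap by which the 4-pyridyl member would lie below the other, both barriers taken in electronic energy above the separated molecules at ωB97M-V/def2-TZVP//B3LYP-D3(BJ)/def2-SVP in the gas phase, came out 0.8 kcal/mol too small, which counts as a hit. Across the pair, the barrier in electronic energy above the separated molecules at ωB97M-V/def2-TZVP//B3LYP-D3(BJ)/def2-SVP in the gas phase of the methoxymethyl member lies 2.3 kcal/mol above that of the 4-pyridyl member.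

The transition states come next. The charges are IAO charges and the bond orders are of Wiberg's kind, in the IAO basis, at B3LYP-D3(BJ)/def2-SVP. O1 is bonded to C5, and its new bond to C7 is the place to look. For this distance and for the charges on the reacting atoms, the two members are about the same in the O1-C7 distance, the charge on O1, the charge on C10, the charge on C7 and the charge on C9, all at the transition state. The other new bond lies beyond C3, at C10. Here C10-C9 at the transition state of the 4-pyridyl member, 2.09 Å, is shorter than that bond at the transition state of the methoxymethyl member, 2.16 Å. Within one member the two new bonds can also be set against each other: C10-C9 is further along than O1-C7 at the transition state of the 4-pyridyl member. Along the path, the transition state is early in both members.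

The step ends at the products `C[c:9]1[cH:7][o:1][c:5](-c2ccncc2)[cH:3][c:10]1=[O:4]` and `COC[c:5]1[cH:3][c:10](=[O:4])[c:9](C)[cH:7][o:1]1`, and the reaction energy in electronic energy between the separate, relaxed molecules of the two sides at ωB97M-V/def2-TZVP//B3LYP-D3(BJ)/def2-SVP in the gas phase for the 4-pyridyl member, -56.1 kcal/mol, is lower than that for the methoxymethyl member, -53.5 kcal/mol. At the level of the geometries themselves, the barrier in electronic energy above the separated molecules at B3LYP-D3(BJ)/def2-SVP in the gas phase for the methoxymethyl member, 18.9 kcal/mol, is higher than that for the 4-pyridyl member, 16.0 kcal/mol. How does the barrier go with the C10-C9 distance at the transition state? In this pair the lower barrier in electronic energy above the separated molecules at ωB97M-V/def2-TZVP//B3LYP-D3(BJ)/def2-SVP in the gas phase goes with the shorter C10-C9 distance at the transition state.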